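The bonds to make and break lie among the named atoms of `O=[N+]([O-])c1cccc([CH:5]=[O+:7][BH3-:6])c1>>O=[N+]([O-])c1cccc([CH2:5][O:7][BH2:6])c1`: H6-C5 forms and B6-H6 breaks. As drawn, from left to right, this step is a hydride shift from boron to carbon in the Lewis adduct of a borane and a carbonyl compound. On the left stands meta-nitrobenzaldehyde with borane bound at its carbonyl oxygen, O7. The nitro group sits meta to the ring carbon that bears C5. C5 is the aldehyde carbon: it carries one hydrogen and the aryl ring, and it is double-bonded to O7. O7 has three bonds, two to C5 and one to B6, and it bears a formal plus charge. B6 bears a formal minus charge and has four bonds, three to hydrogens, H6 among them, and one to O7. On the right the molecule carries no formal charge at O7 or B6. H6 passes from B6 to C5, and C5 is now a methylene carbon with the former H6, a second hydrogen and the aryl ring on it. C5-O7 drops to a single bond. O7 has two bonds, one to C5 and one to B6. B6 has three bonds, two to its remaining hydrogens and one to O7. Only the level of the energy changes: the geometries are those of B3LYP-D3(BJ)/def2-SVP; electronic energies in the gas phase are used throughout; each reaction energy is taken between the reactant and the product, each at its lowest located minimum. This step's reaction energy is -34.2 kcal/mol at B3LYP-D3(BJ)/def2-SVP and -33.8 kcal/mol at B3LYP-D3(BJ)/def2-TZVP, a shift of +0.4 kcal/mol. For this class (253 counted steps), the shift has a median of +1.1 kcal/mol, eight of ten from +0.3 kcal/mol to +1.5 kcal/mol; among those counted, this step lies inside that span. With a further step of this class in hand, add 1.1 kcal/mol to the value at B3LYP-D3(BJ)/def2-SVP, and the result estimates its reaction energy at B3LYP-D3(BJ)/def2-TZVP, with a margin of 0.8 kcal/mol (how far the span above reaches from its median); that margin is on the change of level alone. This step by the rule: -34.2 kcal/mol plus 1.1 kcal/mol comes to -33.1 kcal/mol, against -33.8 kcal/mol at B3LYP-D3(BJ)/def2-TZVP; 0.7 kcal/mol apart, inside the margin.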